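Student: What happens when `[H]/N=C\C(C)C(=O)/N=N\[H]` gives off dinitrogen in a single step, how high is the barrier, and what does the transition state look like?

Tutor: Let me begin with somebody who saw only the drawn structures. The forecaster thought at once of a fragmentation in which many bonds would have to reorganise in one transition state. The forecaster reasoned that the release of dinitrogen should be a strong pull. It reasoned also that a migrating carbon would have to bridge two carbons while the hydrogen would still sit between two heavy atoms, and that this should be costly. The forecaster judged that the methyl group and the imine group would help the developing charges only mildly. From these thoughts it expected a barrier above that of plain dinitrogen loss from a diazene, yet one that would not be prohibitive.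

On the look of the transition state, the forecaster argued that the driving force should keep it from being late. It held that the many bond changes at once would push it toward a balanced arrangement, and its guess was central. The forming carbon-carbon bond was expected to be still long, with the migrating carbon bridging its old and new partners. The hydrogen was expected to lie about evenly between nitrogen and oxygen.

Now read the structures yourself. The labelled reaction is `[H]/N=[CH:9]\[CH:10](C)[C:5](=[O:4])/[N:1]=[N:2]\[H]>>[H]/N=[CH:9]\[C:5]([OH:4])=[CH:10]/C.[N:2]#[N:1]`. In the reactant, H2 sits on N2, N1 is bonded to the carbonyl carbon C5, and C9, the imine carbon, is bonded to C10, which also bears the methyl group. In the products, the former H2 is on O4, C9 is on C5, and the two nitrogens are a molecule of their own. O4-H2 forms and C5-C9 forms. N2-H2 breaks, C5-N1 breaks and C10-C9 breaks.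

What does the saddle point look like? The calculation gives 1.74 Å for O4-H2 and 1.82 Å for C5-C9 and 1.09 Å for N2-H2 and 1.86 Å for C5-N1 and 2.22 Å for C10-C9 at the transition state. A word on terms: by bond order is meant the Wiberg bond order in the IAO basis, by charge the IAO charge, at B3LYP-D3(BJ)/def2-SVP on the data set's geometries. For the migrating carbon the calculation finds that C10-C9 has made 74% of its change in bond order at the transition state, and that C5-C9 has made 45% of its change in bond order. For the leaving nitrogen, C5-N1 has made 49% of its change in bond order. For the hydrogen, N2-H2 has made 15% of its change in bond order, and O4-H2 has made 14% of its change in bond order. Over all five bonds, the several forming and breaking bonds have made 39% of their change in bond order on average.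

Next the energies, and a convention for them: energies are given in electronic energy at B3LYP-D3/TZVP in the gas phase, unless something else is named, and a barrier is counted from the reactant as the data set optimised it on its own. The energies are the RGD1 data set's own, at B3LYP-D3/TZVP; the set assigned the saddle point to this reaction with a trained classifier and reports no path followed from it at a DFT level; bond orders and charges are ours, at B3LYP-D3(BJ)/def2-SVP on the data set's geometries. For the forward step the calculation gives a barrier of 55.0 kcal/mol in electronic energy at B3LYP-D3/TZVP in the gas phase (above the reactant as the data set optimised it on its own). Between the two sides it gives a reaction energy of -43.8 kcal/mol in electronic energy at B3LYP-D3/TZVP in the gas phase (between the molecules of the two sides, each as the data set optimised it on its own). For the way back it gives a 98.9 kcal/mol reverse barrier in electronic energy at B3LYP-D3/TZVP in the gas phase (above the separate products, each as the data set optimised it on its own).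

Now the verdicts, item by item. On the height: the blind forecast of 42.0 kcal/mol for the barrier in electronic energy at B3LYP-D3/TZVP in the gas phase (above the reactant as the data set optimised it on its own) came out 13.0 kcal/mol too low. On the character of the saddle point: the blind forecast that the transition state would be central does not hold: this is an early transition state. On the hydrogen and the oxygen: the blind forecast of 1.30 Å for O4-H2 at the transition state came out 0.44 Å too short. On the new carbon-carbon bond: the forecast of 2.20 Å for C5-C9 came out 0.38 Å too long.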